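The forecaster saw no number from the calculation. It saw the structures and which bonds change. The step as drawn is `C[NH:7][CH:8](C)[CH2:5]O.[NH:1]=[CH2:9]>>C/[N:7]=[CH:8]/C.O[CH2:5][CH2:9][NH2:1]`. In that drawing, partner A is `C[NH:7][CH:8](C)[CH2:5]O`, which bears H7, C5, N7 and C8, and partner B is `[CH2:9]=[NH:1]`, which bears N1 and C9.

Reading the left side, N7 carries a methyl group and H7 and is bonded to C8. C8 carries a methyl group and C5, and C5 is the methylene carbon with the hydroxyl group. On the other side, C9 and N1 are joined by a double bond. To reach the products, C5 moves from C8 to C9 and H7 moves from N7 to N1. So C5-C8 and H7-N7 break, while C5-C9 and N1-H7 form. C8-N7 rises to a double bond and C9-N1 drops to a single bond.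

The forecaster pictured the six atoms N1, C9, C5, C8, N7 and H7 closing a ring. It reasoned that an unactivated imine would have to cleave a strong carbon-carbon single bond. The forecaster judged that the new carbon-carbon bond and the new nitrogen-hydrogen bond would be worth roughly what would be lost. The forecaster thought the hydroxyl group on C5 would give only weak help. The methyl groups on N7 and C8 should help the new double bond only modestly. It expected a barrier above those of ordinary ene reactions that use a pi bond as donor. The forecaster reasoned that both fragments would be heavily reorganised and that the overall energy change would be slight. The transition state should therefore sit near the middle of the path. The forming C5-C9 bond should still be long at that point. H7 should stand roughly midway between the two nitrogens, with its bond to N7 clearly stretched.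

Now to the calculation and the cost of the step. Unless something else is named, an energy here is an electronic energy at ωB97M-V/def2-TZVP on geometries from B3LYP-D3(BJ)/def2-SVP in the gas phase, and a barrier is counted from the complex of the two partners. The saddle point on this path carries a single imaginary frequency of 742i cm-1, and the path runs in one stage. One figure for the climb is a barrier in electronic energy above the separated molecules at B3LYP-D3(BJ)/def2-SVP in the gas phase that comes to 65.6 kcal/mol. The main figure is a barrier in electronic energy above the complex of the two partners at ωB97M-V/def2-TZVP//B3LYP-D3(BJ)/def2-SVP in the gas phase that comes to 77.0 kcal/mol. The blind forecast of 45.0 kcal/mol for the barrier in electronic energy above the complex of the two partners at ωB97M-V/def2-TZVP//B3LYP-D3(BJ)/def2-SVP in the gas phase came out 32.0 kcal/mol too low.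

The calculation also has a reaction energy in electronic energy between the minima at the two ends of the path at ωB97M-V/def2-TZVP//B3LYP-D3(BJ)/def2-SVP in the gas phase that comes to -9.3 kcal/mol. At this level and between these minima, the step runs further downhill than the slight energy change the forecaster expected.

Where does the cost of the climb sit? The electronic distortion energy of partner B at B3LYP-D3(BJ)/def2-SVP in the gas phase, 7.2 kcal/mol, is smaller than that of partner A, 88.5 kcal/mol. Against that stands an electronic interaction energy of -30.2 kcal/mol between the two distorted partners at the transition state at B3LYP-D3(BJ)/def2-SVP in the gas phase. On the orbital side, the gap from the HOMO of partner B to the LUMO of partner A at B3LYP-D3(BJ)/def2-SVP, 8.6 eV, is larger than the gap from the HOMO of partner A to the LUMO of partner B at B3LYP-D3(BJ)/def2-SVP, 5.4 eV.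

Next comes the geometry of the saddle point, starting with the new carbon-carbon link. The optimised structure has a C5-C9 distance of 2.27 Å at the transition state, against a C5-C9 distance of 1.53 Å at the product end of the path. The blind forecast of 2.15 Å for C5-C9 at the transition state came out 0.12 Å too short, which counts as a hit.

The travelling hydrogen is the other thing to look at. Its old bond shows an H7-N7 distance of 1.02 Å at the reactant end of the path against an H7-N7 distance of 1.15 Å at the transition state. The forecast of 1.30 Å for H7-N7 came out 0.15 Å too long.

Its new bond to the imine nitrogen comes in with an N1-H7 distance of 1.45 Å, against an N1-H7 distance of 1.03 Å at the product end of the path. The old carbon-carbon link shows a C5-C8 distance of 1.54 Å at the reactant end of the path against a C5-C8 distance of 2.47 Å at the transition state.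

Lengths alone make bonds between different atoms hard to compare, so a chemist turns to bond orders and charges. By bond order is meant the Wiberg bond order in the IAO basis, by charge the IAO charge, at B3LYP-D3(BJ)/def2-SVP. The two carbon-nitrogen bonds in the ring show a bond order of 1.55 for C8-N7 at the transition state and a bond order of 1.55 for C9-N1. The travelling carbon has -0.04 e on C5 at the reactant end of the path against -0.25 e on C5 at the transition state. The amine nitrogen has -0.41 e on N7 at the reactant end of the path against -0.24 e on N7 at the transition state.

How far has each bond come? C5-C8 stands at 75% of its change in bond order, while C5-C9 stands at 41% of its change in bond order. On the hydrogen's side, H7-N7 stands at 35% of its change in bond order, and N1-H7 stands at 32% of its change in bond order. On average the four forming and breaking bonds stand at 46% of their change in bond order, with a synchronicity of 0.79 at the transition state. The blind forecast that the transition state would be central holds: this is a central transition state.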